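`C[Si:4](C)(C)[C:3](C1CCC1)=[O:8]>>C[Si:4](C)(C)[O:8][C:3]C1CCC1`

`C[Si:4](C)(C)[C:3](c1cccc(C#N)c1)=[O:8]>>C[Si:4](C)(C)[O:8][C:3]c1cccc(C#N)c1`

Taken from left to right as drawn, the one reaction is a 1,2-shift of silicon from carbon to oxygen in an acylsilane and so is the other.

The same three atoms carry the change in both reactions: Si4, C3 and O8. On the left-hand side of the cyclobutyl member stands an acylsilane whose C3 bears Si4, a double bond to O8 and a four-membered carbon ring. The left-hand side of the 3-cyanophenyl member is the acylsilane with a benzene ring in that place on C3, and that ring carries a cyano group meta to C3. Each right-hand side is again one molecule, an isomer of its left-hand side, in which the chain runs from Si4 through O8 to C3 and C3 is drawn with two bonds. For both members, Si4-O8 forms, Si4-C3 breaks, and C3-O8 drops to a single bond. The one group changed from member to member is the group on C3: cyclobutyl in the one, 3-cyanophenyl in the other. On both sides it stands directly on C3, an atom whose bonds change; on the left-hand side it shares C3 with Si4 and O8, on the right-hand side with O8 alone.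

Right-hand side less left-hand side, taken between the reactant and the product, each at its lowest located minimum: that is either member's reaction energy; the four reaction energies are computed at B3LYP-D3(BJ)/def2-SVP for the gas phase; lower means further towards the negative; at 1.0 kcal/mol or less apart, two reaction energies are too close to call; the same structures, optimised at B3LYP-D3(BJ)/def2-SVP, are used for both kinds of energy, and the harmonic frequencies come from that level; each free energy is that of ideal gases at 1 atm and 298.15 K.

The cyclobutyl member has a reaction energy of 30.7 kcal/mol in electronic energy, the 3-cyanophenyl member one of 28.0 kcal/mol; the 3-cyanophenyl member's reaction energy is the lower of the two, by 2.7 kcal/mol.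

In free energy the reaction energy of the cyclobutyl member is 30.0 kcal/mol and that of the 3-cyanophenyl member 26.9 kcal/mol; the two differ by 3.1 kcal/mol, with the 3-cyanophenyl member the lower.

Run the 3-cyanophenyl member's reaction forwards and the cyclobutyl member's backwards, on paper: the energy of that exchange is the 3-cyanophenyl member's reaction energy less the cyclobutyl member's.

Between electronic energy and free energy the shifts in reaction energy are -0.7 kcal/mol for the cyclobutyl member, -1.1 kcal/mol for the 3-cyanophenyl member; the difference reads -2.7 kcal/mol in electronic energy and -3.1 kcal/mol in free energy and so changes by 0.4 kcal/mol.

For 98 pairs from 80 reactions of the class, a pair's difference changes by a median of 0.4 kcal/mol, against 0.8 kcal/mol for a reaction energy alone, both as sizes; in eight pairs out of ten the change is 0.6 kcal/mol or less; a lower member is named in electronic energy in 47 pairs; in free energy that member stays lower in 41, gives way in none, and the call is too close in 6; that count includes this pair.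

For a pair of the class that was not counted, take the difference as it stands in electronic energy and use that value in free energy: eight pairs out of ten stay within 0.6 kcal/mol; of the 47 ranked pairs the ranking survives in 41; one reaction energy alone shifts by 0.8 kcal/mol in the median, at least double the 0.4 kcal/mol of a difference; agreement between the two settings is counted; the accuracy of the harmonic treatment is a separate matter.

This pair: a change of 0.4 kcal/mol in the difference, within the 0.6 kcal/mol that covers eight pairs in ten; in electronic energy as in free energy, the lower reaction energy belongs to the 3-cyanophenyl member.

How often such an estimate holds was counted on some computed cases of the class; for further cases it may hold less often.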